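At the alkene `COC(=O)[C:5](F)=[CH2:2]`, C5 bears a fluorine atom and a methoxycarbonyl group, and C2 at the other end of the double bond is an unsubstituted methylene carbon. The partner `[CH2:1]=[O+:9][O-:3]` is a chain of three atoms: a methylene carbon C1, doubly bonded to the central oxygen O9 with its formal positive charge, and the terminal oxygen O3 with its formal negative charge. On the product side stands a single molecule, `COC(=O)[C@@:5]1(F)[O:3][O:9][CH2:1][CH2:2]1`. As drawn, from left to right, this step is a 1,3-dipolar cycloaddition of a carbonyl oxide to an alkene. Two bonds are new in the product. C1-C2 forms between the two methylene carbons, and O3-C5 forms between the terminal oxygen and the carbon that bears the fluorine atom. C1-O9 drops to a single bond, and C2-C5 drops to a single bond. The formal charges on O9 and O3 are absent from the product, which is drawn as a neutral structure with no separated charges. The product's ring has five atoms, three carbons and two adjacent oxygens. C5, the ring carbon with the fluorine atom, is a stereocentre, and the drawing gives it one configuration. A single level serves throughout, B3LYP-D3(BJ)/def2-SVP in the gas phase, for geometries and harmonic frequencies too; throughout this class two molecules become one; a reaction energy here is the product side's energy less the reactant side's, taken between the separate, relaxed molecules of the two sides; free energies are for ideal gases at 298.15 K, each species at 1 atm. This step's reaction energy: -71.4 kcal/mol in electronic energy, -54.0 kcal/mol in free energy; the correction is +17.4 kcal/mol. +13.8 kcal/mol is the entropy term by itself: two freely moving molecules have become one, which trades translation and rotation for vibration; beside the entropy term stands +3.6 kcal/mol of zero-point energy and thermal enthalpy. Over all 22,021 computed steps in which two molecules become one, whatever their class, none larger than 28 non-hydrogen atoms, the median correction is +18.1 kcal/mol, four in five from +16.1 kcal/mol to +19.7 kcal/mol; a step of an unknown class can go by this: add 18.1 kcal/mol to its electronic reaction energy, give or take 2.0 kcal/mol. That count is mostly of cycloadditions, though, and a whole class of any kind can lie outside its margin, often at about 15 kcal/mol. Set apart as this class, 241 counted steps show a median correction of +17.9 kcal/mol, with +17.2 kcal/mol to +18.6 kcal/mol for four in five; this step lies inside that range. The reaction energy in free energy of a further step of this class is estimated by its electronic reaction energy plus 17.9 kcal/mol, the margin being 0.7 kcal/mol, as far as that range reaches from the median; a margin here is on the correction alone, not on the reaction energy's own accuracy. On this step, by the count of molecules alone, -71.4 kcal/mol plus 18.1 kcal/mol gives -53.3 kcal/mol, 0.7 kcal/mol from the computed -54.0 kcal/mol: inside the count's margin of 2.0 kcal/mol. The class's rule, worked likewise: -71.4 kcal/mol plus 17.9 kcal/mol gives -53.5 kcal/mol, 0.5 kcal/mol from the computed -54.0 kcal/mol, inside the class's margin of 0.7 kcal/mol; on this step the class's rule is the closer of the two.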